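We put the step on the board and take our time over it: `COC(=O)[N:8]=[N+:1]=[N-:7].FC(F)C[C:6]#[CH:5]>>COC(=O)[n:8]1[n:1][n:7][cH:5][c:6]1CC(F)F`.

The forecaster reasoned at once that the ester group on N8 would pull electron density out of the azide. The step drawn here, read from left to right, is a 1,3-dipolar cycloaddition of an azide to an alkyne. Reading the drawing with the labels in hand, partner A is `COC(=O)[N:8]=[N+:1]=[N-:7]`, which bears N1, N7 and N8, and partner B is `[CH:5]#[C:6]CC(F)F`, which bears C5 and C6. In partner A the chain of three nitrogens runs from N8, which carries the ester group, through N1 to the terminal N7. In partner B the triple bond joins C6, which carries the difluoroethyl arm through a methylene, to the terminal C5, which carries a hydrogen. Two bonds form, N8-C6 and N7-C5. The product is a five-membered ring of three nitrogens and two carbons, with the ester group on a ring nitrogen and the difluoroethyl arm on a ring carbon.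

The forecaster expected partner A to be the electron-poor partner, and it expected partner B to be the richer one. The forecaster reasoned that the dominant orbital interaction would put the biggest coefficients on the terminal atoms N7 and C5. It concluded that N7-C5 should be the more advanced bond, and it expected N8-C6 to trail. The difluoroethyl group should have a mild effect through its methylene, and it should raise the barrier slightly. The forecaster argued that the azide must bend on the way in, and that this should cost energy. It thought that an azide with this carbonyl group should be among the more reactive ones, and that this should partly compensate. It judged the barrier from these considerations and named a figure above the complex of the two partners. It also guessed a distance for each forming bond, with N7-C5 the shorter. It expected a central transition state, with both bonds roughly midway between the complex and the product ring.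

Now we turn to the calculation and stay at the saddle point for a while. The structure there has a single imaginary frequency of 380i cm-1. Along the path the bonds change in one stage.

How long are the two new bonds at this point? We begin with the bond to the terminal carbon, and the optimised structure has an N7-C5 distance of 2.10 Å at the transition state. The forecast of 2.15 Å for N7-C5 came out 0.05 Å too long, which counts as a hit. Then we read off the bond to the carbon with the difluoroethyl arm, which gives an N8-C6 distance of 2.28 Å. The forecast of 2.35 Å for N8-C6 came out 0.07 Å too long, which counts as a hit. The ring at the far end of the path has an N7-C5 distance of 1.37 Å at the product end of the path and an N8-C6 distance of 1.38 Å.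

Now we ask how much bond there is between these atoms. Charges are IAO charges and bond orders are Wiberg bond orders in the IAO basis, at B3LYP-D3(BJ)/def2-SVP. On that footing the saddle point has an N7-C5 bond order of 0.34 at the transition state and an N8-C6 bond order of 0.23. Inside the partners the same structure has an N1-N7 bond order of 2.16 and a C6-C5 bond order of 2.52. Expressed as progress, N7-C5 stands at 26% of its change in bond order, and N8-C6 stands at 19% of its change in bond order. The two forming bonds have made 23% of their change in bond order on average. The calculation also assigns a synchronicity of 0.85 at the transition state. The blind forecast that the transition state would be central does not hold: this is an early transition state.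

Before the energies we write the frontier orbitals of each partner on the board. Partner A has the HOMO of partner A at -8.2 eV at B3LYP-D3(BJ)/def2-SVP and the LUMO of partner A at -1.5 eV at B3LYP-D3(BJ)/def2-SVP. Partner B has the HOMO of partner B at -7.8 eV at B3LYP-D3(BJ)/def2-SVP and the LUMO of partner B at 0.7 eV at B3LYP-D3(BJ)/def2-SVP. The gap from the HOMO of partner A to the LUMO of partner B at B3LYP-D3(BJ)/def2-SVP, 8.8 eV, is larger than the gap from the HOMO of partner B to the LUMO of partner A at B3LYP-D3(BJ)/def2-SVP, 6.3 eV.

That brings us to the energies, and we fix what we count them in. What follows is electronic energy at ωB97M-V/def2-TZVP on geometries from B3LYP-D3(BJ)/def2-SVP in the gas phase, with each barrier counted from the complex of the two partners, wherever nothing else is named. For the whole step we write down a reaction energy that comes to -62.1 kcal/mol between the minima at the two ends of the path, in electronic energy at ωB97M-V/def2-TZVP//B3LYP-D3(BJ)/def2-SVP in the gas phase. That leaves the climb to the saddle point. For the climb itself, keeping the structures of the saddle point and of the minima on both sides as B3LYP-D3(BJ)/def2-SVP gave them, the barrier in electronic energy above the complex of the two partners in the gas phase is 19.3 kcal/mol at B3LYP-D3(BJ)/def2-SVP, 17.8 kcal/mol at B3LYP/6-31G(d), 23.2 kcal/mol at M06-2X/6-31G(d), 18.9 kcal/mol at PBE0-D3(BJ)/def2-SVP and 24.1 kcal/mol at ωB97M-V/def2-TZVP. The blind forecast of 27.0 kcal/mol for the barrier in electronic energy above the complex of the two partners at ωB97M-V/def2-TZVP//B3LYP-D3(BJ)/def2-SVP in the gas phase came out 2.9 kcal/mol too high.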